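`COC[C@@H:9]([CH:1]=[CH2:6])[N+:4](C)(C)[O-:3]>>COC/[CH:9]=[CH:1]/[CH2:6][O:3][N:4](C)C`

`CC(C)[C@H:9]([CH:1]=[CH2:6])[N+:4](C)(C)[O-:3]>>CC(C)/[CH:9]=[CH:1]/[CH2:6][O:3][N:4](C)C`

The pair shown is made of two reactions of a single class: each time, from left to right as drawn, a [2,3]-Meisenheimer rearrangement of an allylic amine oxide.

The methoxymethyl member and the isopropyl member share their reacting atoms: the nitrogen N4 with its two methyl groups, its oxygen O3, and the three-carbon chain C9, C1, C6. Left-hand side of each: an amine oxide, with a formal plus charge on N4 and a formal minus charge on O3, N4 bonded to C9, and a vinyl group, C1 and C6, on C9. Right-hand side of each: both formal charges are gone, and O3 links N4 to the chain end C6. Bond changes, once for both: C6-O3 forms and C9-N4 breaks. C1-C9 rises to a double bond and C6-C1 drops to a single bond. C9 is a stereocentre on the left-hand side and a doubly bonded carbon on the right-hand side, with its group and C6 drawn trans. Now the one thing that differs: the group on C9, methoxymethyl in the methoxymethyl member, isopropyl in the isopropyl member. On the left-hand side it sits directly on an atom whose bonds change, the carbon holding N4. On the right-hand side it is still on C9, directly on the new double bond, with C1 between it and C6, the carbon that now holds O3.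

Either member's reaction energy is a difference between the reactant and the product, each at its lowest located minimum: right-hand side less left-hand side; what is compared throughout is the electronic reaction energy at B3LYP-D3(BJ)/def2-SVP; structures are not part of the comparison: reactants and products are the gas-phase ones in both media; lower means further towards the negative; at 1.0 kcal/mol or less apart, two reaction energies are too close to call.

The methoxymethyl member has a reaction energy of -13.3 kcal/mol in the gas phase, the isopropyl member one of -17.4 kcal/mol: the isopropyl member is lower in reaction energy by 4.1 kcal/mol.

In a conductor-like polarizable continuum model of acetonitrile, -8.2 kcal/mol is computed as the reaction energy of the methoxymethyl member, -11.1 kcal/mol as that of the isopropyl member: a difference of 2.9 kcal/mol, and the isopropyl member lies lower.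

The difference, the isopropyl member's reaction energy less the methoxymethyl member's, is what a formal exchange would cost or give: the isopropyl member's reaction forwards together with the methoxymethyl member's backwards.

Between the gas phase and the conductor-like model of acetonitrile the shifts in reaction energy are +5.1 kcal/mol for the methoxymethyl member, +6.3 kcal/mol for the isopropyl member; with its sign, the difference is -4.1 kcal/mol before and -2.9 kcal/mol after the change, 1.2 kcal/mol apart.

For 128 counted pairs from 81 reactions of the class, a reaction energy shifts by 6.6 kcal/mol in the median, a difference by 0.8 kcal/mol (sizes only); eight in ten differences change by 1.3 kcal/mol at most; a lower member can be named in the gas phase in 81 pairs: in the conductor-like model of acetonitrile the same member is lower in 72, the other in none, and the call is too close in 9; the pairs counted for the class include this pair.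

Given a further pair from this class, estimate the difference in the conductor-like model of acetonitrile by the one in the gas phase; eight times out of ten the two lie within 1.3 kcal/mol; in 72 of the 81 ranked pairs the lower member stays the same; one reaction energy alone shifts by 6.6 kcal/mol in the median, at least double the 0.8 kcal/mol of a difference; the accuracy of the continuum model is not what these counts test.

Carried over unchanged, this pair's difference would be off by 1.2 kcal/mol, within the 1.3 kcal/mol allowed; in the gas phase as in the conductor-like model of acetonitrile, the lower reaction energy belongs to the isopropyl member.

How often such an estimate holds was counted on some computed cases of the class; for further cases it may hold less often.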